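`C[C:4]#[C:2]C.Cl[B:7](Cl)[Cl:8]`

Both alkyne carbons, C2 and C4 in `C[C:4]#[C:2]C`, carry one methyl group each, and B7 in `Cl[B:7](Cl)[Cl:8]` carries three chlorines, of which Cl8 is the one that changes partner. The whole step as drawn: `C[C:4]#[C:2]C.Cl[B:7](Cl)[Cl:8]>>C/[C:4](=[C:2](\C)[Cl:8])[B:7](Cl)Cl`. As drawn, from left to right, this step is a haloboration of an alkyne, boron and the halogen adding to one side over four centres. Boron trichloride supplies both new groups from one molecule: B7 attaches to C4, so C4-B7 forms, and Cl8 passes from boron to the other alkyne carbon, so B7-Cl8 breaks and C2-Cl8 forms. C4-C2 drops to a double bond. New in the product `C/[C:2]([Cl:8])=[C:4](\C)[B:7](Cl)Cl` are that double bond, with the two methyl groups drawn on one side of it, and the substituents: C4 now bears the boron with its two remaining chlorines, and C2 bears Cl8. Barriers from the separated molecules, in electronic energy, in the gas phase, on geometries optimised at B3LYP-D3(BJ)/def2-SVP. The barrier of this step: 16.3 kcal/mol at B3LYP/def2-SVP; 8.2 kcal/mol at B3LYP-D3(BJ)/def2-SVP; the move, -8.1 kcal/mol. Its class, 53 steps computed alike, has a median of -8.0 kcal/mol for that change, with eight of ten from -10.4 kcal/mol to -6.1 kcal/mol: this step lies inside that span. The barrier at B3LYP-D3(BJ)/def2-SVP of a next step computed alike is estimated by its barrier at B3LYP/def2-SVP with the class's median added, give or take 2.4 kcal/mol: in the class itself that held for eight of ten or more of the steps. This step's own barriers, 16.3 kcal/mol at B3LYP/def2-SVP and 8.2 kcal/mol at B3LYP-D3(BJ)/def2-SVP, differ by 8.1 kcal/mol; the class's median added gives a sum of 8.3 kcal/mol, 0.1 kcal/mol away: within the allowance. This step is itself among the 53 steps counted.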